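The bonds to be made and broken in this step stand between the labelled atoms of the drawn reaction, `Fc1c(F)c(F)c([C:7]#[N+:4][CH2-:5])c(F)c1F.C1CC[C:9](=[O:6])C1>>Fc1c(F)c(F)c([C:7]2=[N:4][CH2:5][O:6][C:9]23CCCC3)c(F)c1F`. As drawn, from left to right, this step is a 1,3-dipolar cycloaddition of a nitrile ylide to a carbonyl group.

The new bonds are C7-C9 and C5-O6, and the drawing shows no pair of bonded atoms parted altogether. Two molecules stand on the left. One is the nitrile ylide, a chain of three atoms in which C7 is triply bonded to N4 and N4 is singly bonded to C5. N4 bears a formal positive charge, and C5, with its two hydrogens, a formal negative charge. C7 carries a pentafluorophenyl group, a benzene ring with a fluorine atom at each of the five positions beyond the one joined to C7. The other molecule is cyclopentanone: C9 is the carbonyl carbon, one of five ring carbons, with O6 doubly bonded to it and a ring methylene group on either side. One uncharged molecule stands on the right. C7-C9 joins the aryl-bearing end of the ylide chain to the carbonyl carbon, and C5-O6 joins the methylene end to the carbonyl oxygen. C9-O6 drops to a single bond. Between C7 and N4 the drawing has a double bond in place of the triple bond. C7, N4, C5, O6 and C9 make up a new five-membered ring, and C9 is the spiro centre that this ring shares with the carbocycle of the former ketone.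

The two levels differ in how the energy is computed, not in the structures: the geometries are those of B3LYP-D3(BJ)/def2-SVP; reaction energies are differences between the separate, relaxed molecules of the two sides; the energies are electronic, in the gas phase. The reaction energy of this step is -50.1 kcal/mol at B3LYP-D3(BJ)/def2-SVP, -56.1 kcal/mol at ωB97M-V/def2-TZVP, a shift of -6.0 kcal/mol. In this class, with 66 steps counted, shifts run from -6.5 kcal/mol to -4.6 kcal/mol in eight cases of ten, with a median of -5.9 kcal/mol; this step, not one of those counted, lies inside that span. For a further step of this class, the class's rule gives that step's reaction energy at ωB97M-V/def2-TZVP as the one at B3LYP-D3(BJ)/def2-SVP less 5.9 kcal/mol; 1.3 kcal/mol is the margin, that span's farthest reach from its median; the margin tells how well the one level can stand in for the other in this class, not how accurate either is. For this step the rule yields -50.1 kcal/mol less 5.9 kcal/mol, that is -56.0 kcal/mol; at ωB97M-V/def2-TZVP the calculation gives -56.1 kcal/mol; the difference, 0.1 kcal/mol, is inside the margin; if the 5.9 kcal/mol is left out, the gap comes to 6.0 kcal/mol.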